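The question is which bonds the step `c1ccc(O[C:4]2=[CH:1][C:7](=[O:3])[C:2](=[O:8])[O:9]2)cc1>>c1ccc(O[C:4]([CH:1]=[C:7]=[O:3])=[O:9])cc1.[C-:2]#[O+:8]` changes, and what stands on each side of it. The phenoxy group sits on C4, next to the ring oxygen O9, and C1 beside it carries the one hydrogen of the ring. C7 bears the carbonyl oxygen O3, C2 bears the carbonyl oxygen O8, and C2 is bonded to both C7 and O9. The step drawn here, read from left to right, is a loss of carbon monoxide from a furan-2,3-dione to an alpha-oxoketene. The left side is one molecule, `[O:3]=[C:7]1[CH:1]=[C:4](Oc2ccccc2)[O:9][C:2]1=[O:8]`, a five-membered ring with a phenoxy substituent. The right side has two molecules, the open chain `[O:3]=[C:7]=[CH:1][C:4](=[O:9])Oc1ccccc1` and the diatomic `[C-:2]#[O+:8]`. Two bonds break, O9-C2 and C2-C7, and both of them end at C2. C2 and O8 are the atoms gone from the ring. C2-O8 is drawn as a triple bond on the product side, with a formal negative charge on C2 and a formal positive charge on O8. No two atoms that stand apart on the left are bonded on the right. O9-C4 rises to a double bond, and C4 is then the carbonyl carbon of a phenyl ester. C1-C4 drops to a single bond. C7-C1 rises to a double bond, and C7 is then the ketene carbon at the end of the chain, double-bonded to C1 and to O3. Reaction energies are differences between the separate, relaxed molecules of the two sides; the comparison is of electronic energies in the gas phase; the geometries come from B3LYP-D3(BJ)/def2-SVP and stay the same at both levels. The reaction energy of this step is 9.8 kcal/mol at B3LYP-D3(BJ)/def2-SVP, 4.2 kcal/mol at B3LYP-D3(BJ)/def2-TZVP, a shift of -5.6 kcal/mol. Among the 350 steps counted for this class, the same change of level shifts the reaction energy by -6.6 kcal/mol in the median, by -7.7 kcal/mol to -6.1 kcal/mol in eight of ten; this step is among those counted and lies over that span. Given a further step of the class, take 6.6 kcal/mol off the value at B3LYP-D3(BJ)/def2-SVP, and the result estimates its reaction energy at B3LYP-D3(BJ)/def2-TZVP, with a margin of 1.1 kcal/mol, that span's farthest reach from its median; it is the shift's spread that the margin measures: how near either level comes to the true value is another matter. On this step: 9.8 kcal/mol less 6.6 kcal/mol gives 3.2 kcal/mol; the calculation at B3LYP-D3(BJ)/def2-TZVP has 4.2 kcal/mol; 1.0 kcal/mol apart, inside the margin; a step beyond the span's end nearer the median can still lie inside the margin, which is the span's longer side.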